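A: What changes in this reaction, atom by atom, and what number can I carry to a further step of its kind?

B: Begin with the groups at the reacting atoms, as drawn: `COC(=O)[N-:3][N+:9](C)=[CH2:8].C1CC1[C:1]#[CH:4]>>COC(=O)[N:3]1[N:9](C)[CH2:8][CH:4]=[C:1]1C1CC1`. As drawn, from left to right, this step is a 1,3-dipolar cycloaddition of an azomethine imine to an alkyne. In `[CH2:8]=[N+:9](C)[N-:3]C(=O)OC`, N3 carries a negative formal charge and the methoxycarbonyl group, and it is bonded to N9. N9 carries a positive formal charge and a methyl group, and a double bond joins it to C8, a methylene end. In `[CH:4]#[C:1]C1CC1`, the triple bond joins C1, which bears a cyclopropyl group, to C4, which bears one hydrogen. Two bonds form: C8-C4 joins the methylene end to the hydrogen-bearing alkyne carbon, and N3-C1 joins the negatively charged nitrogen to the carbon with the cyclopropyl group. C8-N9 drops to a single bond. C4-C1, triple in `[CH:4]#[C:1]C1CC1`, is a double bond in `COC(=O)[N:3]1[C:1](C2CC2)=[CH:4][CH2:8][N:9]1C`. That product has a five-membered ring of N3, N9, C8, C4 and C1, and both nitrogens there are free of formal charge.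

One level serves throughout, B3LYP-D3(BJ)/def2-SVP, and the energies are electronic; as its zero a barrier has the separated molecules; nothing was optimised in a solvent model: the gas-phase geometries are kept, and the energy in such a model is computed on them as they are. The barrier of this step is 5.1 kcal/mol in a conductor-like polarizable continuum model of acetonitrile, 4.5 kcal/mol in the SMD (solvation model based on density) continuum model of acetonitrile; the shift with the change of model is -0.6 kcal/mol. Looking at all 207 counted steps of this class, the median of the shifts is -0.7 kcal/mol, and -1.3 kcal/mol to -0.3 kcal/mol is the span of eight in ten; this step is one of the counted; it lies within that span. If a further step of this class is in question, to get the barrier in the SMD model of acetonitrile, take 0.7 kcal/mol off the one in the conductor-like model of acetonitrile, the margin being 0.6 kcal/mol, the span's greatest distance from the median; the margin tells how well the one model's barrier can stand in for the other's, nothing on either model's accuracy; the margin of this class is larger than half of its median shift (0.6 kcal/mol against 0.7 kcal/mol): in eight of ten counted steps the barrier shifts the same way, by -1.3 kcal/mol at one end and -0.3 kcal/mol at the other. For the step at hand, 5.1 kcal/mol less 0.7 kcal/mol gives 4.4 kcal/mol; computed in the SMD model of acetonitrile, the barrier is 4.5 kcal/mol, and that leaves 0.1 kcal/mol, inside the margin; had nothing been taken off, 0.6 kcal/mol would lie between the two.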